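Which bonds have to be made and broken in `[CH3:8][OH:7].C[C:3](C)=[N:6]c1ccc(C#N)cc1>>[CH2:8]=[O:7].C[CH:3](C)[NH:6]c1ccc(C#N)cc1`? Two form: H8-C3 and H7-N6. Two break: H8-C8 and O7-H7. The remaining two change their order in the same step: C8-O7 rises to a double bond, and C3-N6 drops to a single bond.

Now let us read those six bonds off the structures. What do you have on the left? One partner is the alcohol `[CH3:8][OH:7]`. C8 carries O7 and three hydrogens, and H8 is one of those three. O7 carries C8 and one hydrogen, and that hydrogen is H7. The other partner is the imine `C[C:3](C)=[N:6]c1ccc(C#N)cc1`. C3 carries two methyl groups and is joined to N6 by a double bond. N6 has no hydrogen as drawn; its other bond goes to a benzene ring, and the cyano group stands para to N6 on that ring.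

Where does each hydrogen go? Follow H8: it starts on C8 and ends on C3, so one carbon passes a hydrogen to another carbon. Follow H7: it starts on O7 and ends on N6, so an oxygen passes a hydrogen to a nitrogen. The alcohol gives up two hydrogens, and the imine takes up both.

What do you have on the right? The alcohol has become formaldehyde, `[CH2:8]=[O:7]`, in which C8 keeps two hydrogens and O7 carries none. The imine has become the amine `C[CH:3](C)[NH:6]c1ccc(C#N)cc1`. C3 now has four single bonds, to its two methyl groups, to the former H8 and to N6. N6 carries the former H7, C3 and the ring.

Does anything change at the cyano group? No: none of its bonds stands among those that change, and no atom in the four structures bears a formal charge.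

So how high is the climb to the saddle point of this step?

Energies are electronic, at B3LYP-D3(BJ)/def2-SVP; the barrier is counted from the complex of the two partners; each number in a solvent rests on single points at the gas-phase geometries and is set against the gas phase; 0.5 kcal/mol or less counts as about the same.

For this step the calculation gives a barrier of 31.6 kcal/mol in the gas phase.

Acetonitrile leaves the barrier unchanged to the tenth of a kcal/mol in the conductor-like model and raises it by 0.2 kcal/mol in SMD: both count as about the same as in the gas phase.

Toluene leaves the barrier unchanged to the tenth of a kcal/mol in the conductor-like model and raises it by 0.5 kcal/mol in SMD: both count as about the same as in the gas phase.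

In the conductor-like model the barrier comes out about the same in acetonitrile and in toluene: 0.0 kcal/mol apart.

By charge is meant the IAO charge.

The named atoms are H8, C8, H7 and O7 of the alcohol with C3 and N6 of the imine, and at them H8-C3 and H7-N6 form, H8-C8 and O7-H7 break, C8-O7 rises to a double bond and C3-N6 drops to a single bond.

At the transition state the named atoms bear 0.22 e less charge, signs aside, than at the reactant end of the path.

Of every 100 steps computed alike whose named atoms bear over 0.10 e less charge, signs aside, at the transition state, acetonitrile in the conductor-like model lowers the barrier in 31, leaves it about the same in 35 and raises it in 34: this step is one of the 35 with about the same barrier; in SMD acetonitrile leaves this step's barrier about the same.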